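`FC(F)(F)[C:5]#[N+:7][S-:6].C[CH:4]=[O:1]`

As drawn, C5 carries a trifluoromethyl group and C4 carries a methyl group and one hydrogen, while S6 and O1 are terminal atoms: `FC(F)(F)[C:5]#[N+:7][S-:6].C[CH:4]=[O:1]>>C[C@@H:4]1[C:5](C(F)(F)F)=[N:7][S:6][O:1]1`.

As drawn, from left to right, this step is a 1,3-dipolar cycloaddition of a nitrile sulfide to a carbonyl group. This way round is one of two ways in which these two partners could add; calculation alone does not settle which way such partners take in an experiment.

The nitrile sulfide `FC(F)(F)[C:5]#[N+:7][S-:6]` is a chain running through C5, N7 and S6: C5 is triple-bonded to N7, which carries a formal positive charge, and S6, singly bonded to N7, carries a formal negative charge. The carbonyl partner `C[CH:4]=[O:1]` is acetaldehyde, with a double bond between C4 and O1. Two bonds form, both between the partners: C5-C4 joins the two carbons, and S6-O1 joins the sulfur end of one partner to the oxygen of the other. C4-O1 drops to a single bond. C5-N7 is a double bond in the drawn product. That product, `C[C@H:4]1[O:1][S:6][N:7]=[C:5]1C(F)(F)F`, is a neutral five-membered ring holding O1, C4, C5, N7 and S6 in that sequence. C4 is a stereocentre there, drawn with one defined configuration.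

Barriers are told in electronic energy, at B3LYP-D3(BJ)/def2-SVP; nothing was optimised in a solvent model: the gas-phase geometries are kept, and the energy in such a model is computed on them as they are; every barrier is taken from the separated molecules. From the gas phase to a conductor-like polarizable continuum model of toluene this step's barrier goes from 9.8 kcal/mol to 10.9 kcal/mol: the change of medium shifts the barrier by +1.1 kcal/mol. Among the steps counted for the class, 52 in all, the median shift of the barrier is +1.9 kcal/mol; eight of ten lie between +1.2 kcal/mol and +2.7 kcal/mol; this step is not one of the counted; it lies below that span; most steps that come with a remark of their own, like the one given above, were kept out of such counts. Where a further step of this class comes in, to get the barrier in the conductor-like model of toluene, add 1.9 kcal/mol to the one in the gas phase, the margin being 0.8 kcal/mol, the span's greatest distance from the median; no error of a continuum model is in that margin, only the spread of the shift. Worked through for this step, 9.8 kcal/mol plus 1.9 kcal/mol equals 11.7 kcal/mol; the barrier computed in the conductor-like model of toluene is 10.9 kcal/mol, and that leaves 0.8 kcal/mol, inside the margin; without the 1.9 kcal/mol of the rule the gap is 1.1 kcal/mol; the margin goes by the span's longer side, so a step past the end that lies nearer the median may still be inside it.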